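At the reactant end of the path no bond has started to change, and the two molecules stand as drawn on the left of the reaction: `CCC(=O)[C:2]#[N+:1][S-:5].COC(=O)[C:7]#[C:8]C(F)(F)F>>CCC(=O)[c:2]1[n:1][s:5][c:7](C(=O)OC)[c:8]1C(F)(F)F`. The step drawn here, read from left to right, is a 1,3-dipolar cycloaddition of a nitrile sulfide to an alkyne.

What is the first partner? The nitrile sulfide `CCC(=O)[C:2]#[N+:1][S-:5]` holds a chain of three atoms: C2, N1 and S5. C2 is joined to N1 by a triple bond, and N1 is joined to S5 by a single bond. The formal charges are drawn as positive on N1 and negative on S5. S5 is the terminal atom of the chain and carries nothing else, and N1 bears no group of its own. C2, at the other end of the chain, bears a ketone carbonyl group, whose carbon also carries an ethyl group.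

What does the second partner bring? The alkyne `COC(=O)[C:7]#[C:8]C(F)(F)F` has its triple bond between C7 and C8. C7 bears a methyl ester group, attached through the carbonyl carbon of the ester. C8 bears a trifluoromethyl group. Neither alkyne carbon carries a hydrogen, and the two ends of the alkyne bear different groups.

Which atoms meet? Two bonds form, and each joins an end of the chain to an end of the alkyne. C2-C8 forms between the carbon bearing the ketone and the carbon bearing the trifluoromethyl group. S5-C7 forms between the sulfur and the carbon bearing the ester. No bond breaks in this step. C2-N1 and C8-C7 both remain, each drawn as a triple bond on the left and as a ring bond on the right.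

What stands at the product end? The product `CCC(=O)[c:2]1[n:1][s:5][c:7](C(=O)OC)[c:8]1C(F)(F)F` holds a five-membered ring. Going round it, the atoms are C2, N1, S5, C7 and C8, and C8 closes back onto C2. The ketone stays on C2, the trifluoromethyl group on C8 and the ester on C7, all three as drawn in the reactants. These are three neighbouring ring carbons, with C8 between the other two, while N1 and S5 carry no group.

How far a bond has come means the share that it has made of its change in Wiberg bond order between the path's two ends; energies are electronic, at B3LYP-D3(BJ)/def2-SVP, in the gas phase, counted from the complex of the two partners. 12.8 kcal/mol is the barrier, -76.2 kcal/mol the reaction energy. The saddle point has C2-C8 at 2.52 Å (bond order 0.15) and S5-C7 at 2.60 Å (bond order 0.22). At the saddle point the two forming bonds have come 16% of their way on the mean; its class, 205 steps computed alike, has a median of 18%, with eight of ten from 16% to 20%: this step lies at the lower edge of that span. Halved at the median of their reaction energies, -75.4 kcal/mol, these steps show a median of 17% at the saddle points of the more downhill half and of 19% in the other half: in this class the bonds have come less far at the saddle points of the more downhill steps; this step is of the more downhill half. Three classes computed alike, in the order of their median reaction energies, each with that median and with the median of how far the bonds have come at its saddle points: this step's own class, 205 steps: -75.4 kcal/mol, 18%; 657 steps of the kind a 1,3-dipolar cycloaddition of a diazo compound to an alkene: -23.3 kcal/mol, 34%; 409 steps of the kind a retro-hetero-Diels-Alder loss of carbon dioxide from a 3,6-dihydro-2-pyranone to a diene: -0.4 kcal/mol, 53%. B3LYP-D3(BJ)/def2-SVP puts this step's reaction energy too high: on the same geometries ωB97M-V/def2-TZVP gives -87.9 kcal/mol. At ωB97M-V/def2-TZVP the median reaction energy for this step's class would be about -83 kcal/mol in place of -75.4 kcal/mol. At ωB97M-V/def2-TZVP the median reaction energy for the 1,3-dipolar cycloaddition of a diazo compound to an alkene would be about -31 kcal/mol in place of -23.3 kcal/mol.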